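The forecaster could see the drawn structures, the bonds that change, and the method that was going to be applied; it could see no energy, no distance and no bond order. The starting material is `C/C(=N/N)ON`, written with labels as `C/[C:6](=[N:1]/[NH2:3])[O:4]N`. Carbon C6 carries a methyl group, the oxygen O4 with its amino group, and a double bond to N1. N1 is joined to the terminal nitrogen N3, and N3 holds the hydrogen H3. The products are `C[C-:6]=[N+:1]=[NH:3]` and `N[OH:4]`. To get there, N3-H3 breaks, C6-O4 breaks, and O4-H3 forms. The reacting atoms N3, N1, C6, O4 and H3 make up a ring of five atoms at the transition state.

The forecaster reasoned that a ring of this size is tight for handing over a hydrogen, so that the angle at H3 would be bent and costly. It reasoned that O4 picks up H3 as it leaves, so that no charge-separated intermediate should be needed and the barrier should stay below that of a stepwise cleavage. The forecaster judged the carbon-oxygen bond to be weak because of the amino group on oxygen. Still, the forecaster thought that moving a hydrogen through this ring while a carbon-oxygen bond breaks would be a demanding combination. The products were expected to lie no lower in energy than the starting material, so the forecaster concluded that the transition state should sit toward the product side. It pictured a stretched carbon-oxygen bond and a nitrogen-hydrogen bond that would already be elongated.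

Now to the optimised geometry, beginning with the leaving group. The starting material has a C6-O4 distance of 1.39 Å at the reactant end of the path, and the saddle point has a C6-O4 distance of 1.93 Å at the transition state. The forecast of 2.00 Å for C6-O4 was 0.07 Å too long, which counts as a hit. The hydrogen comes next: the calculation finds an N3-H3 distance of 1.02 Å at the reactant end of the path and an N3-H3 distance of 1.53 Å at the transition state. On this distance, the forecast of 1.30 Å for N3-H3 was 0.23 Å too short. On the oxygen side the saddle point shows an O4-H3 distance of 1.06 Å.

How far have the bonds come? A word on terms: by bond order is meant the Wiberg bond order in the IAO basis, by charge the IAO charge, at B3LYP-D3(BJ)/def2-SVP. At the saddle point, C6-O4 stands at 63% of its change in bond order at the transition state, and N3-H3 stands at 73% of its change in bond order. For the new bond, O4-H3 stands at 74% of its change in bond order. On average the three forming and breaking bonds stand at 70% of their change in bond order. As for where the saddle point lies, the blind forecast that the transition state would be late holds: the saddle point is late.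

What remains is the height of the climb. The convention is this: barriers are counted from the minimum at the reactant end of the path; unless something else is named they are given in electronic energy, in the gas phase, at ωB97M-V/def2-TZVP//B3LYP-D3(BJ)/def2-SVP. The products come out with a reaction energy of 45.0 kcal/mol in electronic energy between the minima at the two ends of the path at ωB97M-V/def2-TZVP//B3LYP-D3(BJ)/def2-SVP in the gas phase. For the step itself the computed result is a barrier of 61.2 kcal/mol in electronic energy above the minimum at the reactant end of the path at ωB97M-V/def2-TZVP//B3LYP-D3(BJ)/def2-SVP in the gas phase. The blind forecast of 38.0 kcal/mol for the barrier in electronic energy above the minimum at the reactant end of the path at ωB97M-V/def2-TZVP//B3LYP-D3(BJ)/def2-SVP in the gas phase was 23.2 kcal/mol too low.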